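A: Start with the reactant, `[CH2:6]1C[C@@H]2C[C@@H]2[O:1]1`. A five-membered ether ring shares one edge with a three-membered carbon ring. O1 lies between the methylene carbon C6 and one of the two carbons on the shared edge.

B: What sits on C6?

A: Two hydrogens, H6a and H6b, then O1, then a further methylene group of the ether ring. With its labels the step is `C1[C@H]2C[CH2:6][O:1][C@@H]12>>C1[C@H]2C[C-:6]=[O+:1][C@@H]12.[H][H]`.

B: So both hydrogens leave from one and the same carbon.

A: Yes. C6-H6a breaks, C6-H6b breaks, and H6a-H6b forms, giving `[H][H]`. In the drawn product `[C-:6]1=[O+:1][C@H]2C[C@H]2C1` C6 carries a formal negative charge and O1 a formal positive one, and C6-O1 rises to a double bond.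

B: And the reacting atoms at the saddle point?

A: C6, H6a and H6b form a three-membered ring there. C6-O1 lies outside that ring.

B: The carbon skeleton keeps its bonds as drawn. How high is the barrier, then, and by what convention do you count it?

A: The convention comes before any value: unless something else is named, an energy here is an electronic energy at B3LYP-D3(BJ)/def2-SVP in the gas phase, and a barrier is counted from the minimum at the reactant end of the path. The saddle point and the minima on both sides were optimised at that level, and there the step has a barrier in electronic energy above the minimum at the reactant end of the path at B3LYP-D3(BJ)/def2-SVP in the gas phase that comes to 85.2 kcal/mol.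

B: And the product side?

A: Between the two ends the calculation finds a 71.7 kcal/mol reaction energy in electronic energy between the minima at the two ends of the path at B3LYP-D3(BJ)/def2-SVP in the gas phase.

B: A barrier is always a barrier at some level. What do single points at the other levels give?

A: One single-point level yields a barrier in electronic energy above the minimum at the reactant end of the path at M06-2X/def2-TZVP//B3LYP-D3(BJ)/def2-SVP in the gas phase that comes to 91.9 kcal/mol.

B: Which way is the shift, and how large?

A: Set against B3LYP-D3(BJ)/def2-SVP, M06-2X/def2-TZVP//B3LYP-D3(BJ)/def2-SVP raises the barrier, counted from the minimum at the reactant end of the path, by 6.7 kcal/mol, both in electronic energy in the gas phase.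

B: Its reaction energy?

A: The same level returns a 71.3 kcal/mol reaction energy in electronic energy between the minima at the two ends of the path at M06-2X/def2-TZVP//B3LYP-D3(BJ)/def2-SVP in the gas phase.

B: And the remaining level?

A: The barrier there appears as a barrier in electronic energy above the minimum at the reactant end of the path at ωB97M-V/def2-TZVP//B3LYP-D3(BJ)/def2-SVP in the gas phase that comes to 89.1 kcal/mol. Set against B3LYP-D3(BJ)/def2-SVP, ωB97M-V/def2-TZVP//B3LYP-D3(BJ)/def2-SVP raises the barrier, counted from the minimum at the reactant end of the path, by 3.9 kcal/mol, both in electronic energy in the gas phase.

B: And between the two ends of the path?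

A: For that the computed value is a 69.5 kcal/mol reaction energy in electronic energy between the minima at the two ends of the path at ωB97M-V/def2-TZVP//B3LYP-D3(BJ)/def2-SVP in the gas phase.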